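Notes to self on the shift that turns `[H]/N=[CH:6]/[O:8][CH:4]=[C:3](C)C` into `[H]/N=[CH:6]/[C:3](C)(C)[CH:4]=[O:8]`. The forecaster thought first of a four-centre array. It reasoned that C6 hops from oxygen to carbon across the enol ether in a single event. As drawn, C6-O8 breaks and C3-C6 forms. C4 sits between O8 and C3, so the reacting atoms are C6, O8, C4 and C3. With labels the step is `[H]/N=[CH:6]/[O:8][CH:4]=[C:3](C)C>>[H]/N=[CH:6]/[C:3](C)(C)[CH:4]=[O:8]`.

How the forecast went from there. The forecaster argued that a shift through so small an array would be awkward and should cost more than a rearrangement of the same kind through a roomier array. It thought that the imine carbon could travel as a cation-like fragment over an enolate-like unit, and that this would soften the climb. The forecaster reasoned that the two methyl groups on C3 would make that end more nucleophilic, and that they would take something off the barrier. On the energy balance the forecaster judged that the trade of the alkene and the vinyl ether link for a carbonyl group and a carbon-carbon single bond should release energy. The transition state was expected not to come late, and the forecaster's commitment was to a central one. Both changing bonds were expected to be partial there: the breaking one stretched beyond its normal length, the forming one still long.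

Now the calculation, geometry to begin with. The oxygen link starts from C6-O8 at 1.35 Å at the reactant end of the path. At the saddle point the optimised structure has C6-O8 at 1.88 Å at the transition state. On this distance, the forecast of 1.90 Å for C6-O8 was 0.02 Å too long, which counts as a hit. The other contact to look at is the carbon-carbon one, where the same structure shows C3-C6 at 2.32 Å. The forecast of 2.10 Å for C3-C6 was 0.22 Å too short. For reference, this bond ends up as C3-C6 at 1.52 Å at the product end of the path.

Next question: how far along is each bond electronically? A convention for what comes now: the charges are IAO charges and the bond orders are of Wiberg's kind, in the IAO basis, at B3LYP-D3(BJ)/def2-SVP. The saddle point has C6-O8 with a bond order of 0.33 at the transition state and C3-C6 with a bond order of 0.16. Put as progress, C6-O8 has covered 71% of the way to its product bond order, whereas C3-C6 has covered 15% of the way to its product bond order. The two bonds that only change order appear as C4-O8 with a bond order of 1.12 and C3-C4 with a bond order of 1.27. For the pair that forms and breaks, on average the two forming and breaking bonds stand at 43% of their change in bond order. Where the saddle point lies: the blind forecast that the transition state would be central holds: the saddle point is central.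

Charges, each atom at both places. The oxygen goes from O8 with a charge of -0.29 e at the reactant end of the path to O8 with a charge of -0.51 e at the transition state. The migrating carbon goes from C6 with a charge of 0.22 e at the reactant end of the path to C6 with a charge of 0.18 e at the transition state.

Energies come at the end of these notes. Convention: the level is ωB97M-V/def2-TZVP//B3LYP-D3(BJ)/def2-SVP in the gas phase and the energies are given in electronic energy, unless something else is named; a barrier is counted from the minimum at the reactant end of the path. The balance across the step is a -4.7 kcal/mol reaction energy in electronic energy between the minima at the two ends of the path at ωB97M-V/def2-TZVP//B3LYP-D3(BJ)/def2-SVP in the gas phase. To see what the choice of functional does to the climb, I noted two other values. One is a barrier of 68.6 kcal/mol in electronic energy above the minimum at the reactant end of the path at B3LYP-D3(BJ)/def2-SVP in the gas phase. The other is a barrier of 70.3 kcal/mol in electronic energy above the minimum at the reactant end of the path at M06-2X/def2-TZVP//B3LYP-D3(BJ)/def2-SVP in the gas phase. The reference value for this step is a barrier of 69.4 kcal/mol in electronic energy above the minimum at the reactant end of the path at ωB97M-V/def2-TZVP//B3LYP-D3(BJ)/def2-SVP in the gas phase. As to the height of the climb, the blind forecast of 38.0 kcal/mol for the barrier in electronic energy above the minimum at the reactant end of the path at ωB97M-V/def2-TZVP//B3LYP-D3(BJ)/def2-SVP in the gas phase was 31.4 kcal/mol too low.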